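On seeing the two structures, the forecaster thought of a hydrogen hopping from one atom to its direct neighbour. The starting amine is `O[C@H]1C[N:4]2[CH2:2][C@@H]12`, a small fused bicycle in which nitrogen N4 sits at the ring fusion and is bonded directly to carbon C2. With the reacting atoms marked, the step is `O[C@H]1C[N:4]2[C@H]1[CH2:2]2>>O[C@H]1C[NH+:4]2[C@H]1[CH-:2]2`. C2-H2 breaks. N4-H2 forms. The product `O[C@H]1C[NH+:4]2[CH-:2][C@@H]12` is drawn with a positive formal charge on N4 and a negative one on C2, right next to each other. The hydroxyl group and the other ring atoms are drawn the same on both sides of the arrow. Only three atoms take part, C2, N4 and H2, so the reacting atoms at the transition state make a three-membered ring.

The forecaster reasoned that such a shift should be costly. It pictured the hydrogen passing over the carbon-nitrogen bond in a tight three-centre arrangement, and it expected the electrons of the old bond to hydrogen to end up as a lone pair on carbon. With nothing around the molecule to steady two opposite charges, the charge-separated product was expected to cost a great deal of energy. The forecaster argued that the barrier should include that cost plus a price for the cramped geometry. Two features of the skeleton were thought to ease the climb somewhat. The forecaster held that the ring carbon should give up its hydrogen with some readiness and should tolerate the negative charge. It reasoned also that the lone pair on nitrogen would already be close to the hydrogen. Against this, the forecaster thought that the cage would resist the change at a protonated nitrogen. From all of this it expected a transition state that comes late. The hydrogen should by then stand closer to nitrogen than to carbon, and the old bond to carbon should be stretched further from its resting length than the new bond to nitrogen still has to shorten.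

Now to what the calculation gives, geometry before energy. The hydrogen starts with C2-H2 at 1.09 Å at the reactant end of the path, and it ends with N4-H2 at 1.02 Å at the product end of the path. Between these two points, the path runs in one stage. The saddle point shows lengths of 1.16 Å for N4-H2 and 1.41 Å for C2-H2 at the transition state, and it carries a single imaginary frequency of 1128i cm-1. As for the motion behind that frequency, of the stretching of the two forming and breaking bonds in the imaginary mode, C2-H2 makes up 64%.

How the electrons are shared at that point is the next question, and one convention applies: charges are IAO charges and bond orders are Wiberg bond orders in the IAO basis, at B3LYP-D3(BJ)/def2-SVP. The calculation gives N4-H2 with a bond order of 0.54 at the transition state and C2-H2 with a bond order of 0.35. On the scale from reactant to product, on average the two forming and breaking bonds stand at 62% of their change in bond order. The charges tell where the electron density sits. Carbon begins with -0.17 e on C2 at the reactant end of the path and the hydrogen with 0.15 e on H2. At the saddle point the calculation puts -0.36 e on C2 at the transition state and 0.27 e on H2. Nitrogen goes from -0.30 e on N4 at the reactant end of the path to -0.27 e on N4 at the transition state.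

What does the hop cost? For what comes next, energies are given in electronic energy at ωB97M-V/def2-TZVP//B3LYP-D3(BJ)/def2-SVP in the gas phase, unless something else is named, and a barrier is counted from the minimum at the reactant end of the path. The calculation gives a reaction energy of 46.4 kcal/mol in electronic energy between the minima at the two ends of the path at ωB97M-V/def2-TZVP//B3LYP-D3(BJ)/def2-SVP in the gas phase. For the climb to the saddle point it gives a barrier of 65.1 kcal/mol in electronic energy above the minimum at the reactant end of the path at ωB97M-V/def2-TZVP//B3LYP-D3(BJ)/def2-SVP in the gas phase.

That leaves the four guesses, one at a time. On where the saddle point lies along the way: the blind forecast that the transition state would be late holds: this is a late transition state. On the new bond to nitrogen: the blind forecast of 1.28 Å for N4-H2 at the transition state came out 0.12 Å too long, which counts as a hit. On the old bond to carbon: the forecast of 1.38 Å for C2-H2 came out 0.03 Å too short, which counts as a hit. On the height of the climb: the blind forecast of 62.0 kcal/mol for the barrier in electronic energy above the minimum at the reactant end of the path at ωB97M-V/def2-TZVP//B3LYP-D3(BJ)/def2-SVP in the gas phase came out 3.1 kcal/mol too low.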